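In `c1ccc([C:6]2=[CH:9][CH:4]=[CH:1]C2)cc1.FC[CH:7]=[O:2]>>FC[C@@H:7]1[C@@:6]2(c3ccccc3)C[C@H:1]([CH:4]=[CH:9]2)[O:2]1`, two bonds have to be made, C6-C7 and C1-O2. No bond is drawn as breaking outright. C7-O2, C6-C9 and C4-C1 each drop to a single bond, and C9-C4 rises to a double bond. C6 carries the phenyl ring and belongs to a five-membered ring with C9, C4, C1 and a methylene carbon. The new bonds join C6 and C1 through C7 and O2, so a bridge of two atoms closes across that ring.

The step drawn here, read from left to right, is a hetero-Diels-Alder reaction of a diene with a heterodienophile.

The saddle point and the minima on both sides were optimised at B3LYP-D3(BJ)/def2-SVP, and every other level named below is a single point on those geometries. At the saddle point the reacting atoms form a ring of six atoms, and the shape is endo.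

How high is the barrier, and what number does each level give for it? What separates each of those numbers from the value at the geometry's own level? Unless the sentence names something else, read every energy as electronic energy at B3LYP-D3(BJ)/def2-SVP in the gas phase and every barrier as measured from the separated molecules.

Three of the other levels share one basis set, and they come up in turn. For the first of them, in electronic energy in the gas phase, the change from B3LYP-D3(BJ)/def2-SVP to B3LYP/6-31G(d)//B3LYP-D3(BJ)/def2-SVP raises the barrier, counted from the separated molecules, by 8.1 kcal/mol. For the second, in electronic energy in the gas phase, the change from B3LYP-D3(BJ)/def2-SVP to B3LYP-D3(BJ)/6-31G(d)//B3LYP-D3(BJ)/def2-SVP moves the barrier, counted from the separated molecules, by 0.7 kcal/mol: the two values count as about the same. For the third, in electronic energy in the gas phase, the change from B3LYP-D3(BJ)/def2-SVP to M06-2X/6-31G(d)//B3LYP-D3(BJ)/def2-SVP moves the barrier, counted from the separated molecules, by 0.1 kcal/mol: the two values count as about the same.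

Two levels remain, on a second basis set. Taking the first of this pair, in electronic energy in the gas phase, the change from B3LYP-D3(BJ)/def2-SVP to M06-2X/def2-TZVP//B3LYP-D3(BJ)/def2-SVP raises the barrier, counted from the separated molecules, by 4.3 kcal/mol. Taking the other, in electronic energy in the gas phase, the change from B3LYP-D3(BJ)/def2-SVP to ωB97M-V/def2-TZVP//B3LYP-D3(BJ)/def2-SVP raises the barrier, counted from the separated molecules, by 3.3 kcal/mol.

What are the barriers themselves, in the same order behind the geometry's own level? Level after level on the same structures (the saddle point and the minima on both sides, from B3LYP-D3(BJ)/def2-SVP), the barrier in electronic energy above the separated molecules in the gas phase reads 14.4 kcal/mol at B3LYP-D3(BJ)/def2-SVP, 22.5 kcal/mol at B3LYP/6-31G(d), 13.7 kcal/mol at B3LYP-D3(BJ)/6-31G(d), 14.3 kcal/mol at M06-2X/6-31G(d), 18.7 kcal/mol at M06-2X/def2-TZVP and 17.7 kcal/mol at ωB97M-V/def2-TZVP.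

What separates the two ends of the step? The calculation assigns the step a reaction energy of -8.3 kcal/mol between the separate, relaxed molecules of the two sides, in electronic energy at B3LYP-D3(BJ)/def2-SVP in the gas phase. Next come a reaction energy of -0.2 kcal/mol between the separate, relaxed molecules of the two sides, in electronic energy at B3LYP/6-31G(d)//B3LYP-D3(BJ)/def2-SVP in the gas phase and a reaction energy of -8.8 kcal/mol between the separate, relaxed molecules of the two sides, in electronic energy at B3LYP-D3(BJ)/6-31G(d)//B3LYP-D3(BJ)/def2-SVP in the gas phase. After those stands a reaction energy of -15.5 kcal/mol between the separate, relaxed molecules of the two sides, in electronic energy at M06-2X/6-31G(d)//B3LYP-D3(BJ)/def2-SVP in the gas phase. The remaining two entries are a reaction energy of -9.4 kcal/mol between the separate, relaxed molecules of the two sides, in electronic energy at M06-2X/def2-TZVP//B3LYP-D3(BJ)/def2-SVP in the gas phase and a reaction energy of -11.4 kcal/mol between the separate, relaxed molecules of the two sides, in electronic energy at ωB97M-V/def2-TZVP//B3LYP-D3(BJ)/def2-SVP in the gas phase.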